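`FC(F)(F)[C:4]1=[C:2](Cl)[C@H:8]2CC[C@@H:6]1[C:9]2=[O:5]`

The bonds to be made and broken in this step all lie among the labelled atoms C2, C4, C6, C8, C9 and O5 of `FC(F)(F)[C:4]1=[C:2](Cl)[C@H:8]2CC[C@@H:6]1[C:9]2=[O:5]>>[O+:5]#[C-:9].FC(F)(F)[C:4]1=[CH:6]CC[CH:8]=[C:2]1Cl`. As drawn, from left to right, this step is a cheletropic loss of carbon monoxide from a cyclic ketone to a diene.

The reactant is the ketone `[O:5]=[C:9]1[C@H:6]2CC[C@@H:8]1[C:2](Cl)=[C:4]2C(F)(F)F`. Read from its labels, it holds a six-membered carbon ring made of C2, C4, C6, C8 and two methylene carbons. C9 spans that ring as a bridge of one atom between C6 and C8, and it carries O5 as its carbonyl oxygen. On one side of the ring, the two methylene carbons link C6 to C8. On the other side, C4 and C2 link them through the drawn double bond.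

Two bonds break, C8-C9 and C6-C9, and both belong to the carbonyl carbon. No bond forms between atoms that were unbonded in the ketone: the remaining changes are changes of order between atoms already joined. C9 departs with O5 as carbon monoxide, `[C-:9]#[O+:5]`. C9-O5 is drawn as a double bond in the ketone and as a triple bond in that product. In the ring, C8-C2 rises to a double bond, C4-C6 rises to a double bond, and C2-C4 drops to a single bond. The six-membered ring remains as the diene `FC(F)(F)C1=CCCC=C1Cl`.

The reacting atoms carry different groups. The trifluoromethyl group sits on C4 and a chlorine atom sits on C2, and these two carbons bear no hydrogen. C6 and C8 each carry one hydrogen, and each is bonded to a methylene carbon. C6 stands next to the carbon with the trifluoromethyl group, and C8 stands next to the carbon with the chlorine atom, so the two breaking bonds differ as drawn. In the diene, C4 and C2 are the inner carbons of the conjugated unit, still with their groups, and C6 and C8 are its hydrogen-bearing ends.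

Counted from the minimum at the reactant end of the path, the energies are electronic, at B3LYP-D3(BJ)/def2-SVP in the gas phase; how far a bond has come is measured by the share made of its change in Wiberg bond order from end to end of the path. This step's barrier is 34.5 kcal/mol and its reaction energy +7.0 kcal/mol. The saddle point has C8-C9 at 2.13 Å (bond order 0.38) and C6-C9 at 2.07 Å (bond order 0.41). On the mean the two breaking bonds have come 57% of their way at the saddle point; the 333 steps of its class computed alike show a median of 58%, eight of ten between 56% and 60%: this step lies at the lower edge of that span, within a point of its end. Halved at the median of their reaction energies, +28.4 kcal/mol, these steps show a median of 57% at the saddle points of the less uphill half and of 58% in the other half: within a point of each other: in this class the two halves do not part; this step is of the less uphill half. Three classes, computed alike and ordered by their median reaction energies, each with that median and, behind it, the median of how far the bonds have come at its saddle points: 123 steps of the kind a 1,3-dipolar cycloaddition of an azomethine ylide to an alkyne: -67.2 kcal/mol, 21%; 68 steps of the kind a [2+2] cycloaddition of two ketenes to a cyclobutane-1,3-dione: -27.8 kcal/mol, 39%; this step's own class, 333 steps: +28.4 kcal/mol, 58%. A next step of this step's class has 2 points to allow for around the class's median: eight of ten or more of its steps keep within that.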